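We start at the far end of `COc1cc(Nc2cccn3c2[n:7][c:1](-[c:9]2[cH:4]ccc[c:6]2[C:5](F)(F)F)[c:2]3[CH3:8])ccc1-n1cnc(C)c1`, compound P, at the methyl group on the imidazole ring, step through the benzene ring with its methoxy group, cross the amine nitrogen into the fused ring pair, and stop at C1, where the bond C1-C9 leads out to a second benzene ring. OrbMol v2 (a neural network potential) yielded both geometries and energies. Beside it on the board we put `CCC(CC)Nc1n[c:19]([CH2:10]C)[c:11](-[c:12]2[cH:14]cc(OC)c[c:15]2[C:16](F)([F:13])[F:20])[n:18]c1OC`, compound Q, and walk from the branched alkyl group on the amine nitrogen into the pyrazine ring, past its methoxy group, to C11, where the bond C11-C12 leads out to a benzene ring with a methoxy group opposite the axis. The step, each time, is the passage of two linked aromatic rings through one plane. Both axes join a benzene ring to a nitrogen ring, and both benzene rings carry the same pair of neighbours at the axis; what differs there is the nitrogen ring, fused to a partner ring in compound P and standing alone in compound Q, and the alkyl group beside the axis carbon.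

We stand at the first axis and name its neighbours. Of the four atoms beside the axis of compound P, C2 bears a methyl group, N7 is bare, C6 bears a trifluoromethyl group and C4 bears a hydrogen. In the flat form of compound P C2 lines up with C4, and N7 with C6. Barriers count from the first minimum, in gas-phase electronic energy. We write down a barrier of 7.9 kcal/mol for compound P. One starting conformer of each molecule was followed. At the outset the angle between the two ring planes of compound P is about 50°, at the top 1°, at the finish about 50°. Where C2 of compound P passes C4, H8···H4 closes to 2.06 Å at the top. We keep our eye on the trifluoromethyl group as the rings pass. The group joined through C6-C5 of compound P turns as well. The step of compound P ends 2.0 kcal/mol above its start. The potential stands in for ωB97M-V in def2-TZVPD.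

Now we carry our marker across the board to the pyrazine ring. Next to the axis of compound Q, C15 bears a trifluoromethyl group, C14 bears a hydrogen, C19 bears a methylene carbon and N18 is bare. Going through the plane brings C19 of compound Q past C14 and N18 past C15. We push the benzene ring through and write down a climb of 13.1 kcal/mol to the saddle point for compound Q. Each molecule has a single computed saddle point here, and more may exist. The twist about C11-C12 of compound Q moves from about 60° through 2° at the top to about 70°. The dihedral angle C19-C11-C12-C15 of compound Q measures 178° at the top. Where C19 of compound Q passes C14, H10···H14 closes to 1.76 Å at the top. Where N18 of compound Q passes C15, N18···F13 closes to 2.65 Å at the top. At the top C11-C12 of compound Q comes to 1.50 Å; it is 1.49 Å at the outset and 1.49 Å at the finish. At the top the angle C19-C11-C12 of compound Q comes to 127°; it is 124° at the outset and 124° at the finish. The group joined through C15-C16 of compound Q turns as well. The torsion angle C12-C15-C16-F20 of compound Q measures -174° at the top. End minus start of compound Q comes to 0.2 kcal/mol, and the two count as level. We set the energies of our drawings side by side on the board. The barrier of compound Q is 5.2 kcal/mol higher than that of compound P. Back at the drawings, we trace the amine arms, the methoxy groups and the imidazole ring again. These molecules differ in more than the groups next to the axis.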